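The forecaster reasoned that this is a formal cycloaddition of a three-atom unit onto one ring bond of a three-membered carbocycle. That was its opening thought on seeing `C=[C-:4][NH+:2]=[CH2:5]` next to `C1[CH2:1][CH2:3]1`.

What the drawings give by themselves, for my own bookkeeping. C4 carries the formal negative charge and N2 the formal positive one. N2 sits between C4 and C5. C1 and C3 are two bonded methylene carbons of the three-membered ring. In the product `C=[C:4]1[NH:2][CH2:5][CH2:3]C[CH2:1]1` there is a six-membered ring with N2 in it and a methylene group outside the ring on C4. Two new bonds are needed, C1-C4 forms and C5-C3 forms, while C1-C3 breaks. The reacting atoms C4, N2, C5, C3 and C1 make a ring of five at the saddle point.

Now the reasoning behind the guesses. The forecaster mistakenly argued that the charge on C4 spreads into an attached vinyl group (C4 is itself a vinylic carbon, with its lone pair orthogonal to the alkene pi bond), and it reasoned that this spreading would steady the dipole and push the barrier up. It thought that the bent ring bonds are no true pi system, so that C1-C3 should have to be cleaved a good deal before the new bonds pay anything back. The barrier was therefore expected to stand above that of an ordinary dipolar cycloaddition to an alkene. On geometry, the forecaster pictured attack by C4 on C1 as the event that opens the ring. C1-C3 should then be stretched clearly beyond its ring value at the saddle point. C5-C3 was expected to stay long and only partly made. On position, the forecaster weighed a stretched breaking bond against an unfinished second new bond and a strongly energy-releasing reaction, and it concluded that the transition state would be central.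

Then the calculation, geometry before energy. The saddle point has C1-C4 at 2.37 Å and C5-C3 at 2.43 Å and C1-C3 at 1.97 Å at the transition state. For the two new bonds side by side, C1-C4 at the transition state, 2.37 Å, is shorter than C5-C3, 2.43 Å. A word on definitions that I will need again: the bond orders are of Wiberg's kind, in the IAO basis and the charges are IAO charges, at B3LYP-D3(BJ)/def2-SVP on the data set's geometries. By that yardstick the calculation gives C1-C4 has made 33% of its change in bond order at the transition state, and C5-C3 has made 33% of its change in bond order. For the ring bond, C1-C3 has made 41% of its change in bond order. On the two new bonds set against each other: C5-C3 and C1-C4 are about equally far along at the transition state. Over all three, on average the three forming and breaking bonds stand at 36% of their change in bond order at the transition state. The carbon-nitrogen bond is worth a note too, and the calculation gives C5-N2 with a bond order of 1.32.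

Energies next, with the convention stated once: what follows is electronic energy at B3LYP-D3/TZVP in the gas phase wherever nothing else is named, with each barrier counted from the separate reactants, each as the data set optimised it on its own. The energies are the RGD1 data set's own, at B3LYP-D3/TZVP; the set assigned the saddle point to this reaction with a trained classifier and reports no path followed from it at a DFT level; bond orders and charges are ours, at B3LYP-D3(BJ)/def2-SVP on the data set's geometries. For the forward direction the calculation gives a 43.7 kcal/mol barrier in electronic energy at B3LYP-D3/TZVP in the gas phase (above the separate reactants, each as the data set optimised it on its own). Between the two sides it gives a reaction energy of -96.0 kcal/mol in electronic energy at B3LYP-D3/TZVP in the gas phase (between the molecules of the two sides, each as the data set optimised it on its own). For the way back it gives a reverse barrier of 139.8 kcal/mol in electronic energy at B3LYP-D3/TZVP in the gas phase (above the product as the data set optimised it on its own).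

Verdicts, item by item. On the barrier height: the blind forecast of 34.0 kcal/mol for the barrier in electronic energy at B3LYP-D3/TZVP in the gas phase (above the separate reactants, each as the data set optimised it on its own) came out 9.7 kcal/mol too low. On the ring-closing bond at the imine carbon: the blind forecast of 2.25 Å for C5-C3 at the transition state came out 0.18 Å too short. On the ring bond that opens: the forecast of 2.05 Å for C1-C3 came out 0.08 Å too long, which counts as a hit. On where the saddle point sits: the blind forecast that the transition state would be central does not hold: the saddle point is early.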